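`CCOC1=[CH:1][C@:6]2(C)[N:3]=[N:7][C@H:4]1[N:2]=[N:11]2>>CCOc1[cH:4][n:7][n:3][c:6](C)[cH:1]1.[N:2]#[N:11]`

`CC(C)(C)[C:8]1=[CH:1][C@:6]2(C)[N:3]=[N:7][C@H:4]1[N:2]=[N:11]2>>CC(C)(C)[c:8]1[cH:4][n:7][n:3][c:6](C)[cH:1]1.[N:2]#[N:11]`

The two reactions drawn here belong to one class: read from left to right, each is a retro-Diels-Alder loss of dinitrogen from the bicyclic adduct of an azine and an alkyne.

The ethoxy member and the tert-butyl member share one bicyclic core, in which two bridgehead carbons are linked by three bridges of two atoms each. The bridgeheads are C6, which bears a methyl group, and C4, which bears a hydrogen. One bridge is the doubly bonded nitrogen pair N2 and N11, with N11 on C6 and N2 on C4. A second is the doubly bonded nitrogen pair N3 and N7, with N3 on C6 and N7 on C4. The third is the doubly bonded carbon pair C1 and C8, with C1 on C6 and C8 on C4. In both members, C6-N11 and N2-C4 break, and no bond between separate fragments is drawn as forming. C6-N3, C6-C1, C4-N7 and C4-C8 gain double-bond character, C1-C8 and N3-N7 go from double to aromatic, and N2-N11 goes from double to triple. The one group that is changed stands on C8: an ethoxy group, attached through its oxygen, in the ethoxy member, and a tert-butyl group in the tert-butyl member. C8 is the end of neither breaking bond; it is the neighbour of C4. N2 and N11 leave as dinitrogen. C1, C6, N3, N7, C4 and C8 remain as a pyridazine ring carrying the methyl group and the changed group.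

Every barrier below is an electronic energy in the gas phase; at 1.0 kcal/mol or less a gap counts as too close to call; the energies at both levels rest on the geometries optimised at B3LYP-D3(BJ)/def2-SVP; both members' barriers are counted from the reactant at its lowest located minimum. At B3LYP/def2-SVP the calculation gives 2.6 kcal/mol for the ethoxy member and 1.3 kcal/mol for the tert-butyl member; the gap is 1.3 kcal/mol, and the lower barrier is the tert-butyl member's. At B3LYP-D3(BJ)/def2-SVP, the ethoxy member has a barrier of 2.0 kcal/mol and the tert-butyl member one of 1.4 kcal/mol; with 0.6 kcal/mol between the two, the barriers are too close to call. With the change of level the ethoxy member's barrier moves by -0.6 kcal/mol and the tert-butyl member's by +0.1 kcal/mol; the gap, the tert-butyl member's barrier less the ethoxy member's, goes from -1.3 kcal/mol to -0.6 kcal/mol: a move of 0.7 kcal/mol. With 53 pairs of 42 reactions of this class counted, by size, the median move is 0.1 kcal/mol for a barrier and 0.1 kcal/mol for a gap, and eight gaps of ten move by 0.1 kcal/mol or less; of the 13 pairs whose gap is called at B3LYP/def2-SVP, the order at B3LYP-D3(BJ)/def2-SVP is the same in 8, the reverse in none and too close to call in 5; the class's count takes in this pair too. With a further pair of the class in view, the estimate of the gap at B3LYP-D3(BJ)/def2-SVP is the gap at B3LYP/def2-SVP, to within 0.1 kcal/mol in eight cases of ten; a barrier's own median move, 0.1 kcal/mol, does not exceed a gap's 0.1 kcal/mol; these numbers leave aside how near either level comes to the truth. Here the gap moves by 0.7 kcal/mol, which is beyond the allowance of 0.1 kcal/mol; and the order that is called at B3LYP/def2-SVP cannot be called at B3LYP-D3(BJ)/def2-SVP.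

How often such an estimate holds was counted on some computed cases of the class; for further cases it may hold less often.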